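The bonds to be made and broken can be read off the drawn step `O=[S@@:3](c1ccccc1F)[O:6][CH2:5][C:7]#[CH:9]>>O=[S@:3](c1ccccc1F)([CH:9]=[C:7]=[CH2:5])=[O:6]`: C9-S3 forms and C5-O6 breaks. As drawn, from left to right, this step is a [2,3] rearrangement of a propargyl sulfinate to an allenyl sulfone. The drawn structures show further changes. C7-C5 rises to a double bond, O6-S3 rises to a double bond, and C9-C7 is drawn triple on the left and double on the right. At the saddle point the reacting atoms S3, O6, C5, C7 and C9 form a ring of five atoms. That saddle point and the minima on both sides were optimised at B3LYP-D3(BJ)/def2-SVP in the gas phase, and every other level in this discussion is a single point on those geometries.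

Two questions stay open. How high is the barrier to this step, and how far does that number differ from one level to the next? And on which side of zero does the reaction energy lie at each level? Energies are given in electronic energy at B3LYP-D3(BJ)/def2-SVP in the gas phase and a barrier is counted from the reactant at its lowest located minimum, unless something else is named.

The shifts come first, taken one functional after another. Within the family of the reference, with B3LYP-D3(BJ)/def2-SVP as the reference, B3LYP/6-31G(d)//B3LYP-D3(BJ)/def2-SVP gives a barrier, counted from the reactant at its lowest located minimum, that is 3.4 kcal/mol lower, in electronic energy in the gas phase. With the basis set of the reference, with B3LYP-D3(BJ)/def2-SVP as the reference, B3LYP/def2-SVP//B3LYP-D3(BJ)/def2-SVP moves the barrier, counted from the reactant at its lowest located minimum, by no more than 0.2 kcal/mol, in electronic energy in the gas phase: the two values count as about the same. Turning to the second family, with B3LYP-D3(BJ)/def2-SVP as the reference, PBE0-D3(BJ)/def2-SVP//B3LYP-D3(BJ)/def2-SVP gives a barrier, counted from the reactant at its lowest located minimum, that is 4.3 kcal/mol lower, in electronic energy in the gas phase. With the other basis set of that family, with B3LYP-D3(BJ)/def2-SVP as the reference, PBE0-D3(BJ)/def2-TZVP//B3LYP-D3(BJ)/def2-SVP gives a barrier, counted from the reactant at its lowest located minimum, that is 11.5 kcal/mol lower, in electronic energy in the gas phase. In the third family, with B3LYP-D3(BJ)/def2-SVP as the reference, ωB97X-D/6-311+G(d,p)//B3LYP-D3(BJ)/def2-SVP gives a barrier, counted from the reactant at its lowest located minimum, that is 1.2 kcal/mol higher, in electronic energy in the gas phase.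

For the saddle point itself, with the saddle point and the minima on both sides kept as optimised at B3LYP-D3(BJ)/def2-SVP, the barrier in electronic energy above the reactant at its lowest located minimum in the gas phase comes to 35.6 kcal/mol at B3LYP-D3(BJ)/def2-SVP, 32.2 kcal/mol at B3LYP/6-31G(d), 35.4 kcal/mol at B3LYP/def2-SVP, 31.3 kcal/mol at PBE0-D3(BJ)/def2-SVP, 24.1 kcal/mol at PBE0-D3(BJ)/def2-TZVP and 36.8 kcal/mol at ωB97X-D/6-311+G(d,p).

Now the reaction energies, from the minima on both sides. The geometry's own level gives a 1.8 kcal/mol reaction energy in electronic energy between the reactant and the product, each at its lowest located minimum at B3LYP-D3(BJ)/def2-SVP in the gas phase. Within its family, the calculation finds a -4.7 kcal/mol reaction energy in electronic energy between the reactant and the product, each at its lowest located minimum at B3LYP/6-31G(d)//B3LYP-D3(BJ)/def2-SVP in the gas phase and a 1.1 kcal/mol reaction energy in electronic energy between the reactant and the product, each at its lowest located minimum at B3LYP/def2-SVP//B3LYP-D3(BJ)/def2-SVP in the gas phase. The second family has a -2.1 kcal/mol reaction energy in electronic energy between the reactant and the product, each at its lowest located minimum at PBE0-D3(BJ)/def2-SVP//B3LYP-D3(BJ)/def2-SVP in the gas phase and a -16.5 kcal/mol reaction energy in electronic energy between the reactant and the product, each at its lowest located minimum at PBE0-D3(BJ)/def2-TZVP//B3LYP-D3(BJ)/def2-SVP in the gas phase. The third family closes the series with a -1.0 kcal/mol reaction energy in electronic energy between the reactant and the product, each at its lowest located minimum at ωB97X-D/6-311+G(d,p)//B3LYP-D3(BJ)/def2-SVP in the gas phase. Outside that comparison, ωB97M-V/def2-TZVP, which benchmarks usually find more accurate, gives this step a barrier of 30.8 kcal/mol and a reaction energy of -11.2 kcal/mol on the same geometries.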